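`[CH2:2]=[O+:9][O-:6].C[C:4](C(F)(F)F)=[CH2:7]`

Two bonds have to be made in this step, C2-C4 and O6-C7, in the reaction `[CH2:2]=[O+:9][O-:6].C[C:4](C(F)(F)F)=[CH2:7]>>C[C@:4]1(C(F)(F)F)[CH2:2][O:9][O:6][CH2:7]1`. C2-O9 drops to a single bond, and C4-C7 drops to a single bond. As drawn, from left to right, this step is a 1,3-dipolar cycloaddition of a carbonyl oxide to an alkene.

Read the two partners from left to right. In `[CH2:2]=[O+:9][O-:6]` the methylene carbon C2 is double-bonded to the central oxygen O9, which carries the formal positive charge, and O9 is bonded to the terminal oxygen O6, which carries the formal negative charge. In `C[C:4](C(F)(F)F)=[CH2:7]` the double bond joins C4 and C7: C4 bears a methyl group and a trifluoromethyl group, and C7 is a methylene end with two hydrogens. The drawn product `C[C:4]1(C(F)(F)F)[CH2:2][O:9][O:6][CH2:7]1` carries no formal charge and holds a five-membered ring. The ring runs from C4 through C2, O9, O6 and C7 back to C4, with the two oxygens next to each other and the methyl and trifluoromethyl groups both on C4. C2 remains bonded to O9 and C4 remains bonded to C7, each now by a single bond.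

The level is B3LYP-D3(BJ)/def2-SVP in the gas phase and the energies are given in electronic energy, unless something else is named; a barrier is counted from the complex of the two partners. Charges are IAO charges and bond orders are Wiberg bond orders in the IAO basis. What remains open is where on the path the transition state lies, how high it stands and how far the bond changes have come there. The transition state on this path has the endo shape. Endo and exo go by the alkene's methyl group here, and not by its trifluoromethyl group. Along the path the bonds change in one stage.

The atom pairs to watch along the path are C2 with C4 and O6 with C7. At 1% of the stretch of the path in which the bonds change the electronic energy at B3LYP-D3(BJ)/def2-SVP in the gas phase is 0.7 kcal/mol above the complex of the two partners, with C2-C4 at 2.77 Å (bond order 0.08), O6-C7 at 2.55 Å (0.10).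

Where does the transition state lie on this stretch? The transition state lies at 28% of the stretch of the path in which the bonds change. How high is this transition state? The step has to pass a barrier in electronic energy above the complex of the two partners at B3LYP-D3(BJ)/def2-SVP in the gas phase that comes to 1.7 kcal/mol. Beside it stands a barrier in electronic energy above the complex of the two partners at ωB97M-V/def2-TZVP//B3LYP-D3(BJ)/def2-SVP in the gas phase that comes to 3.4 kcal/mol. How far have the bond changes come at this transition state? Judged by how far the bond changes have come at the transition state, 18% on average (under 40% early, over 60% late), the transition state is early; the per cent of the stretch says where it lies on the way, which is another measure.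

C2-C4 and O6-C7 are the bonds to read once more at the next point. At 99% of the stretch of the path in which the bonds change the electronic energy at B3LYP-D3(BJ)/def2-SVP in the gas phase is 48.5 kcal/mol below the complex of the two partners, with C2-C4 at 1.64 Å (bond order 0.92), O6-C7 at 1.53 Å (0.92). The point at 99% of that stretch is not the path's end: its energy stands 10.7 kcal/mol above the minimum at the product end of the path. The calculation gives a reaction energy of -59.2 kcal/mol in electronic energy between the minima at the two ends of the path at B3LYP-D3(BJ)/def2-SVP in the gas phase.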